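The ring of six reacting atoms at the saddle point of `C1CC1[C:2]([CH:9]=[CH2:3])=[CH2:8].C/[CH:5]=[CH:7]/[N+](=O)[O-]>>C[C@@H:5]1[CH2:8][C:2](C2CC2)=[CH:9][CH2:3][C@H:7]1[N+](=O)[O-]` runs through C3, C9, C2, C8, C5 and C7. The step drawn here, read from left to right, is a Diels-Alder reaction. C3 and C8 are the two methylene ends of `[CH2:3]=[CH:9][C:2](=[CH2:8])C1CC1`, and C2 carries the cyclopropyl group. In `C/[CH:5]=[CH:7]/[N+](=O)[O-]`, C5 carries the methyl group and C7 the nitro group. C3-C7 forms and C8-C5 forms. C9-C2 rises to a double bond, C2-C8 drops to a single bond, C3-C9 drops to a single bond, and C7-C5 drops to a single bond. The saddle point is the exo one. It and the minima on both sides were optimised at B3LYP-D3(BJ)/def2-SVP, and every other level in this account is a single point on those structures. How high is the barrier on these structures, and how far does the number differ from level to level? What does the dispersion term contribute?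

The level is B3LYP-D3(BJ)/def2-SVP in the gas phase, the energies are given in electronic energy and a barrier is counted from the separated molecules, unless something else is named. The geometry's own level has a barrier that comes to 8.6 kcal/mol above the separated molecules, in electronic energy at B3LYP-D3(BJ)/def2-SVP in the gas phase. The first of the other levels gives a barrier that comes to 19.2 kcal/mol above the separated molecules, in electronic energy at B3LYP/def2-SVP//B3LYP-D3(BJ)/def2-SVP in the gas phase. A change of basis set brings a barrier that comes to 12.6 kcal/mol above the separated molecules, in electronic energy at B3LYP-D3(BJ)/def2-TZVP//B3LYP-D3(BJ)/def2-SVP in the gas phase. Two levels that share one functional and differ in basis set come next. The first of them yields a barrier that comes to 14.6 kcal/mol above the separated molecules, in electronic energy at ωB97X-D/6-311+G(d,p)//B3LYP-D3(BJ)/def2-SVP in the gas phase. The second yields a barrier that comes to 16.5 kcal/mol above the separated molecules, in electronic energy at ωB97X-D/def2-TZVP//B3LYP-D3(BJ)/def2-SVP in the gas phase. The last level in the series brings a barrier that comes to 15.9 kcal/mol above the separated molecules, in electronic energy at ωB97M-V/def2-TZVP//B3LYP-D3(BJ)/def2-SVP in the gas phase.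

Now the reaction energies, in the same order of levels. The geometry's own level has a -49.0 kcal/mol reaction energy between the separate, relaxed molecules of the two sides, in electronic energy at B3LYP-D3(BJ)/def2-SVP in the gas phase. The next level gives a -40.9 kcal/mol reaction energy between the separate, relaxed molecules of the two sides, in electronic energy at B3LYP/def2-SVP//B3LYP-D3(BJ)/def2-SVP in the gas phase, and the change of basis set brings a -41.1 kcal/mol reaction energy between the separate, relaxed molecules of the two sides, in electronic energy at B3LYP-D3(BJ)/def2-TZVP//B3LYP-D3(BJ)/def2-SVP in the gas phase. The pair that shares one functional yields a -51.6 kcal/mol reaction energy between the separate, relaxed molecules of the two sides, in electronic energy at ωB97X-D/6-311+G(d,p)//B3LYP-D3(BJ)/def2-SVP in the gas phase and a -49.4 kcal/mol reaction energy between the separate, relaxed molecules of the two sides, in electronic energy at ωB97X-D/def2-TZVP//B3LYP-D3(BJ)/def2-SVP in the gas phase. The last level in the series brings a -50.1 kcal/mol reaction energy between the separate, relaxed molecules of the two sides, in electronic energy at ωB97M-V/def2-TZVP//B3LYP-D3(BJ)/def2-SVP in the gas phase.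

Now the dispersion term at the geometry's own level. At B3LYP-D3(BJ)/def2-SVP, in electronic energy, the D3(BJ) dispersion term lowers the barrier, counted from the separated molecules, by 10.6 kcal/mol. Then come the shifts against that level, with the change of basis set at their head. Set against B3LYP-D3(BJ)/def2-SVP, B3LYP-D3(BJ)/def2-TZVP//B3LYP-D3(BJ)/def2-SVP raises the barrier, counted from the separated molecules, by 4.0 kcal/mol; both barriers are in electronic energy in the gas phase. For the first of the two levels that share one functional, set against B3LYP-D3(BJ)/def2-SVP, ωB97X-D/6-311+G(d,p)//B3LYP-D3(BJ)/def2-SVP raises the barrier, counted from the separated molecules, by 6.0 kcal/mol; both barriers are in electronic energy in the gas phase. For the second of them, set against B3LYP-D3(BJ)/def2-SVP, ωB97X-D/def2-TZVP//B3LYP-D3(BJ)/def2-SVP raises the barrier, counted from the separated molecules, by 7.9 kcal/mol; both barriers are in electronic energy in the gas phase. For the last level in the series, set against B3LYP-D3(BJ)/def2-SVP, ωB97M-V/def2-TZVP//B3LYP-D3(BJ)/def2-SVP raises the barrier, counted from the separated molecules, by 7.3 kcal/mol; both barriers are in electronic energy in the gas phase.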